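Which groups sit on the reacting atoms in `CC(=O)/[CH:9]=[N+:5](/C)[O-:8].COC(=O)[C:7]#[C:3]C(F)(F)F>>COC(=O)[C:7]1=[C:3](C(F)(F)F)[O:8][N:5](C)[C@H:9]1C(C)=O`? In one partner C9 carries an acetyl group and one hydrogen, and it is doubly bonded to N5. N5 carries a methyl group and a formal positive charge, and O8, bound to N5, carries the formal negative charge. In the other partner C7 and C3 are the two ends of a triple bond. C7 bears a methyl ester group, C3 bears a trifluoromethyl group, and neither end has a hydrogen.

Which atoms meet? In the product as drawn, C9 is joined to C7 and O8 is joined to C3. So the carbon with the acetyl group comes to stand next to the carbon with the ester group, and the carbon with the trifluoromethyl group is bound to oxygen. Two bonds form, C9-C7 and O8-C3, and both form in the same step.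

What becomes of the bonds already there? C9-N5 drops to a single bond. C7-C3, a triple bond in the reactant, is drawn as a double bond in the product. The formal charges on N5 and O8 are gone from the drawing.

What shape does this give? The product holds a five-membered ring, which runs from C7 to C3, on to O8, on to N5, on to C9 and back to C7. The methyl group stays on N5, the ester group on C7 and the trifluoromethyl group on C3. C9 now has four different neighbours, namely hydrogen, the acetyl group, N5 and C7, and so it is a stereocentre. At the saddle point the reacting atoms form a ring of five atoms.

What does this step cost?

Each number in a solvent rests on single points at the gas-phase geometries, in electronic energy at B3LYP-D3(BJ)/def2-SVP, and is set against the gas phase; the barrier is counted from the complex of the two partners; up to 0.5 kcal/mol counts as about the same. The calculation finds a barrier of 12.8 kcal/mol in the gas phase. In the conductor-like model acetonitrile lowers the barrier by 1.2 kcal/mol and toluene lowers it by 0.6 kcal/mol. In SMD acetonitrile lowers the barrier by 1.3 kcal/mol and toluene lowers it by 0.6 kcal/mol. Which of the two continuum models is used, the conductor-like one or SMD, moves the barrier by no more than 0.5 kcal/mol for either solvent.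

By charge is meant the IAO charge. The labelled atoms are the carbon C9, the nitrogen N5 and the oxygen O8 of one partner and the two triple-bond carbons C7 and C3 of the other; at them C9-C7 and O8-C3 form, C9-N5 drops to a single bond, and C7-C3 is drawn as a double bond in the product. Signs aside, the labelled atoms bear 0.26 e less charge at the transition state than at the reactant end of the path. Of every 100 steps computed alike whose labelled atoms bear over 0.10 e less charge, signs aside, at the transition state, acetonitrile in the conductor-like model lowers the barrier in 31, leaves it about the same in 38 and raises it in 31: this step is one of the 31 with the lower barrier; in SMD acetonitrile lowers this step's barrier.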